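`C[Si:1](C)(C)[C:5](c1cccc(C#N)c1)=[O:9]>>C[Si:1](C)(C)[O:9][C:5]c1cccc(C#N)c1`

`COC(=O)C[C:5](=[O:9])[Si:1](C)(C)C>>COC(=O)C[C:5][O:9][Si:1](C)(C)C`

Each of the two reactions drawn here, read from left to right, is a 1,2-shift of silicon from carbon to oxygen in an acylsilane.

The single change between the two structures is the group on C5: a 3-cyanophenyl group in the 3-cyanophenyl member, a (methoxycarbonyl)methyl group in the (methoxycarbonyl)methyl member. Each reactant is an acylsilane, in which the carbonyl carbon C5 carries the double bond to O9, the bond to the silicon atom Si1 of a trimethylsilyl group, and the varied group. In the 3-cyanophenyl member that group is a benzene ring, joined to C5 through one ring carbon and bearing a cyano group at the meta position. In the (methoxycarbonyl)methyl member it is a methylene carbon joined to C5 and bearing a methyl ester group. The step is the same in both reactions: the Si1-O9 bond forms, the Si1-C5 bond breaks, and C5-O9 drops to a single bond. The varied group sits directly on C5, one end of the breaking bond, and stays attached there from reactant to product. Si1 keeps its three methyl groups. Each product is a siloxycarbene: Si1 is bonded to O9, O9 to C5, and C5 carries two bonds, one to O9 and one to the varied group.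

Gaps of 1.0 kcal/mol or less are left uncalled; both members' barriers are counted from the reactant at its lowest located minimum; the barriers are told in electronic energy, in the gas phase; the geometries come from B3LYP-D3(BJ)/def2-SVP for both levels.

The barriers at B3LYP-D3(BJ)/def2-SVP are 36.2 kcal/mol for the 3-cyanophenyl member and 39.7 kcal/mol for the (methoxycarbonyl)methyl member: the 3-cyanophenyl member has the lower one, by 3.5 kcal/mol.

The 3-cyanophenyl member comes to a barrier of 33.0 kcal/mol at B3LYP-D3(BJ)/def2-TZVP, the (methoxycarbonyl)methyl member to one of 35.6 kcal/mol: the two lie 2.6 kcal/mol apart, and the 3-cyanophenyl member has the lower barrier.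

Between B3LYP-D3(BJ)/def2-SVP and B3LYP-D3(BJ)/def2-TZVP the two barriers move by -3.2 kcal/mol (the 3-cyanophenyl member) and -4.1 kcal/mol (the (methoxycarbonyl)methyl member); the gap between the two, counted as the (methoxycarbonyl)methyl member's barrier less the 3-cyanophenyl member's, changes from +3.5 kcal/mol to +2.6 kcal/mol, by 0.9 kcal/mol.

Over 98 counted pairs, made of 80 reactions of this class, barriers move by 3.5 kcal/mol in the median, gaps by 0.2 kcal/mol, each taken without its sign; in eight of ten pairs the gap moves by 0.5 kcal/mol at most; among the 60 pairs with a called gap at B3LYP-D3(BJ)/def2-SVP the order is the same at B3LYP-D3(BJ)/def2-TZVP for 57, the other way round for none and too close to call for 3; this pair is one of those counted.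

For a further pair of this class, the gap at B3LYP-D3(BJ)/def2-TZVP is usually found within 0.5 kcal/mol of the gap at B3LYP-D3(BJ)/def2-SVP; a single barrier is another matter: its median move, 3.5 kcal/mol, is at least twice the gap's, 0.2 kcal/mol; what is counted is how the change of level carries through a pair, not the error of either level.

This pair's own move of the gap, 0.9 kcal/mol, lies beyond the 0.5 kcal/mol of eight in ten; and the order stands: the lower barrier is the 3-cyanophenyl member's at B3LYP-D3(BJ)/def2-SVP and at B3LYP-D3(BJ)/def2-TZVP.

How often such an estimate holds was counted on some computed cases of the class; for further cases it may hold less often.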